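The forecaster could see the drawn reaction, the bonds that change, the level and the medium, but it could see no number of the calculation. The reaction as drawn is `C[Si](C)(C)[C:8]1=[CH:1][CH2:6]O[CH2:5]1>>C[Si](C)(C)[c:8]1[cH:1][cH:6]o[cH:5]1.[H][H]`.

The reactant `C[Si](C)(C)[C:8]1=[CH:1][CH2:6]O[CH2:5]1` is a five-membered ring holding one oxygen atom. A trimethylsilyl group stands on C8, and C8 is joined to C1 by a double bond. C6 and C5 flank the ring oxygen. Each of them carries one of the hydrogens that leave, H6 on C6 and H5 on C5. The H6-C6 bond breaks, the C5-H5 bond breaks, and H6-H5 forms. C6-C1 rises to a double bond, C8-C5 rises to a double bond, and C1-C8 drops to a single bond. The products are `C[Si](C)(C)c1ccoc1` and `[H][H]`.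

As drawn, from left to right, this step is a loss of dihydrogen from a five-membered ring (a 1,4-elimination across the ring).

How hard should this step be? The forecaster reasoned that two strong carbon-hydrogen bonds would have to break at once, and that the new hydrogen-hydrogen bond and the product ring would repay this only in part. It thought the gain from the product ring would be weaker than in a ring of carbon atoms alone. The forecaster judged the trimethylsilyl group to be remote from the reacting hydrogens, and it thought the group would ease the barrier by a small amount at most. The forecaster concluded that the step would be slow.

What should the transition state look like? The forecaster pictured both carbon-hydrogen bonds stretched well beyond a normal bond but still unbroken. It expected the two hydrogens to be clearly bonded by then, at a distance still longer than in free dihydrogen. The forecaster concluded that breaking and making would be equally advanced, so that the transition state would be central.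

The calculation finds a transition state with a single imaginary frequency of 1581i cm-1. Of the stretching of the three forming and breaking bonds in the imaginary mode, H6-H5 makes up 53%.

How close have the two hydrogens come at that point? The optimised structure has an H6-H5 distance of 1.06 Å at the transition state. The forecast of 1.00 Å for H6-H5 was 0.06 Å too short, which counts as a hit. The finished molecule of dihydrogen has an H6-H5 distance of 0.76 Å at the product end of the path.

And the bonds to carbon? The bond that H5 leaves starts with a C5-H5 distance of 1.11 Å at the reactant end of the path and stands at a C5-H5 distance of 1.50 Å at the transition state. The forecast of 1.48 Å for C5-H5 was 0.02 Å too short, which counts as a hit. The bond at C6 has an H6-C6 distance of 1.11 Å at the reactant end of the path and an H6-C6 distance of 1.51 Å at the transition state. H6-C6 at the transition state, 1.51 Å, and C5-H5, 1.50 Å, are about the same. Along the path H6-C6 and C5-H5 change together.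

What does reaching this structure cost? Unless something else is named, an energy here is an electronic energy at ωB97M-V/def2-TZVP on geometries from B3LYP-D3(BJ)/def2-SVP in the gas phase, and a barrier is counted from the minimum at the reactant end of the path. The step as a whole comes out at a 12.0 kcal/mol reaction energy in electronic energy between the minima at the two ends of the path at ωB97M-V/def2-TZVP//B3LYP-D3(BJ)/def2-SVP in the gas phase. The climb comes to a 53.1 kcal/mol barrier in electronic energy above the minimum at the reactant end of the path at ωB97M-V/def2-TZVP//B3LYP-D3(BJ)/def2-SVP in the gas phase. The blind forecast of 58.0 kcal/mol for the barrier in electronic energy above the minimum at the reactant end of the path at ωB97M-V/def2-TZVP//B3LYP-D3(BJ)/def2-SVP in the gas phase was 4.9 kcal/mol too high.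

The remaining question needs a measure of bonding, and here bond orders are Wiberg bond orders in the IAO basis and charges are IAO charges, at B3LYP-D3(BJ)/def2-SVP. The two leaving hydrogens begin with H6 with a charge of 0.12 e at the reactant end of the path and H5 with a charge of 0.12 e. The same two atoms then carry H6 with a charge of 0.00 e at the transition state and H5 with a charge of 0.00 e.

How far have the bonds come? The three bonds to hydrogen stand with H6-H5 with a bond order of 0.42, H6-C6 with a bond order of 0.46 and C5-H5 with a bond order of 0.47. The carbon skeleton of the ring shows C6-C1 with a bond order of 1.25, C8-C5 with a bond order of 1.23 and C1-C8 with a bond order of 1.60. H6-H5 has covered 42% of the way to its product bond order. H6-C6 has covered 51% of the way to its product bond order, and C5-H5 has covered 50% of the way to its product bond order. At the transition state, H6-C6 and C5-H5 are about equally far along. The three forming and breaking bonds have made 47% of their change in bond order on average at the transition state. The blind forecast that the transition state would be central holds: this is a central transition state.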